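What bonds change when this lactone comes apart, and what can its computed barrier tell me about a further step of the same kind?

Let us take the drawing slowly, beginning with what stands on the ring in `C[C:6]1(C)[C:1](=O)[O:7][C@H:3]1C(=O)C(F)(F)F>>C[C:6](C)=[C:1]=O.O=C(C(F)(F)F)[CH:3]=[O:7]`: C6 carries two methyl groups, and C3 carries a hydrogen and a trifluoroacetyl group, a ketone carbonyl joined to a trifluoromethyl group.

As drawn, from left to right, this step is a [2+2] cycloreversion of a beta-lactone to a ketene and a carbonyl compound.

The ring of the reactant has four atoms, with C1 as the carbonyl carbon of the lactone and C3 as the stereocentre. Two bonds break: C6-C3 and O7-C1. C6-C1 rises to a double bond, and C3-O7 rises to a double bond. The ketene is dimethylketene, in which C1 is the central carbon, doubly bonded to C6 and to its oxygen. The carbonyl compound is a keto aldehyde: C3 is the aldehyde carbon, O7 is its oxygen, and the ketone carbonyl stands directly beside it. C3 has three neighbours there, and the stereocentre of the reactant is gone.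

Barriers are told in electronic energy, at B3LYP-D3(BJ)/def2-SVP; a barrier is counted from the reactant at its lowest located minimum; nothing was optimised in a solvent model: the gas-phase geometries are kept, and the energy in such a model is computed on them as they are. The barrier of this step is 56.7 kcal/mol in a conductor-like polarizable continuum model of acetonitrile, 57.1 kcal/mol in the SMD (solvation model based on density) continuum model of acetonitrile; that makes a shift of +0.4 kcal/mol. Taking the 167 counted steps of the class together, the shifts centre on a median of +0.5 kcal/mol, with eight of ten inside +0.3 kcal/mol to +0.8 kcal/mol; this step belongs to those counted and lies within that span. When a further step of the class is taken up, the estimate of the barrier in the SMD model of acetonitrile is the value in the conductor-like model of acetonitrile plus 0.5 kcal/mol; that estimate has a margin of 0.3 kcal/mol, the farthest that the span runs from its median; the margin tells how well the one model's barrier can stand in for the other's, nothing on either model's accuracy; the margin of this class is larger than half of its median shift (0.3 kcal/mol against 0.5 kcal/mol): in eight of ten counted steps the barrier shifts the same way, by +0.3 kcal/mol at one end and +0.8 kcal/mol at the other. On the present step 56.7 kcal/mol plus 0.5 kcal/mol comes out at 57.2 kcal/mol, and the calculation in the SMD model of acetonitrile has 57.1 kcal/mol, so that 0.1 kcal/mol lies between the two, inside the margin; the barrier in the conductor-like model of acetonitrile, left as it is, lies 0.4 kcal/mol from the value computed in the SMD model of acetonitrile.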